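Take nothing on trust and begin with what is drawn: `C/[CH:10]=[C:2](C)/[N:11]=[C:4](/N)O>>C[CH:10]1[N:11]2[C:4](N)(O)[C:2]21C` is the first reaction, and `C[N:9]=[O:7].O[C:8](O)=[O:1]>>C[N:9]1[O:7][C:8](O)(O)[O:1]1` is the second reaction.

What goes in on the left of the arrow in the first reaction? One molecule, an open chain of four heavy atoms in a row: C10, C2, N11 and C4. Two double bonds run along it, one between C10 and C2 and one between N11 and C4. Check the groups atom by atom. C10 bears a methyl group and one hydrogen. C2 bears a methyl group and no hydrogen. N11 bears nothing beyond its two links in the chain, one to C2 and one to C4. C4 bears an amino group and a hydroxyl group.

Now the right of the arrow, where each atom's neighbours can be counted. C4 is joined to C2, so C4-C2 forms. C10 is joined to N11, so C10-N11 forms. C2-C10 drops to a single bond, and C4-N11 drops to a single bond. The link between C2 and N11 was there at the start and is there at the end, and it is now the edge shared by two three-membered rings: one holds C2, C10 and N11, the other holds C2, C4 and N11. C4 has gone from three neighbours to four, and so has C2; N11 has gone from two neighbours to three. Each group stays on the atom that bore it: the methyl groups on C10 and C2, the amino and hydroxyl groups on C4. No atom enters from outside and none leaves, and one molecule stands on each side of the arrow. What is there at the end that was not there at the start is a skeleton of two rings with no double bond left in it. At the saddle point the reacting atoms form a ring of four atoms.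

The first reaction's barriers are counted from the minimum at the reactant end of the path, the second's from the separated molecules; all stand at ωB97M-V/def2-TZVP on geometries from B3LYP-D3(BJ)/def2-SVP in the gas phase. Zero-point and thermal terms come from a frequency calculation at B3LYP-D3(BJ)/def2-SVP, at 298.15 K. For the first reaction, in kcal/mol: 70.5 in electronic energy, 68.1 with zero-point energy, 67.9 as an enthalpy, 68.9 as a free energy (harmonic, 1 atm), 68.6 as a free energy (low modes after Grimme, 1 M).

The second reaction opens with two molecules on the left of the arrow. One is nitrosomethane: a methyl group on N9, and N9 double-bonded to O7. The other is carbonic acid: C8 bears two hydroxyl groups and a double bond to O1. On the right stands one molecule with a four-membered ring, and the ring atoms are N9, O7, C8 and O1. N9-O1 forms and O7-C8 forms, and each of these new bonds runs from one of the starting molecules to the other. N9-O7 drops to a single bond, and C8-O1 drops to a single bond. O7 now links N9 to C8, and O1 links C8 back to N9. C8 has gone from three neighbours to four, the two ring oxygens and the two hydroxyl oxygens; N9 has gone from two neighbours to three, the methyl carbon, O7 and O1. The methyl group stays on N9 and both hydroxyl groups stay on C8. At the saddle point the reacting atoms again form a ring of four atoms.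

The second reaction's barrier in kcal/mol: electronic energy 55.6; with zero-point energy 56.4; enthalpy 55.5; free energy (harmonic, 1 atm) 68.4; free energy (low modes after Grimme, 1 M) 66.5.

One arrow in the two drawings has two molecules on its left, the other has one. Moving the standard state from 1 atm to 1 M lowers the free-energy barrier by 1.9 kcal/mol at 298.15 K (RT ln 24.46) where two molecules become one saddle point, as in the second reaction, and leaves it as it is where one species goes in, as in the first reaction. What is left of the last step once the standard state is set aside, -0.3 in the first reaction and 0.0 kcal/mol in the second, is the low modes' treatment after Grimme.

Set the drawings side by side and count: two molecules go into the second reaction, one into the first reaction; in neither is a hydrogen among the atoms whose bonds form or break.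

The drawings can be read further. Each reaction takes four atoms into the change, makes two new bonds between them and ends as one molecule. In the first reaction those four atoms are three carbons and a nitrogen; in the second reaction they are a carbon, a nitrogen and two oxygens. The two double bonds of the first reaction lie in one chain, and the two double bonds of the second reaction lie in separate molecules. The first product holds two three-membered rings and the second product holds one four-membered ring. Each product has a ring carbon bearing two groups from the start: an amino and a hydroxyl group in the first, two hydroxyl groups in the second.

For the chain that closes on itself and the two molecules that join, in electronic energy the first reaction's barrier is the higher by 14.9 kcal/mol, in free energy (low modes after Grimme, 1 M) by 2.1 kcal/mol: the gap has shrunk by 12.8 kcal/mol. Both drawings start from two double bonds among the reacting atoms and end with single bonds in their place. Counted as the first reaction's barrier less the second's, the gap goes from +14.9 kcal/mol in electronic energy to +2.1 kcal/mol in free energy (low modes after Grimme, 1 M); of this change by -12.8 kcal/mol, zero-point energy gives -3.2, the step to enthalpy +0.7, the step to free energy -11.9 and the last step +1.6 kcal/mol. Of the four steps the step to free energy moves the gap most; what the step to free energy gives, the last step takes back in part.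

Counting structures on the left of each arrow gives one for the chain and two in the second reaction, and going from enthalpy to free energy (harmonic, 1 atm) moves the second reaction's barrier by +12.9 and the first reaction's by +1.0 kcal/mol: the second reaction's step is the higher by 11.9 kcal/mol. The chain is one molecule and is still one structure at its saddle point. The first reaction's step from enthalpy to free energy (harmonic, 1 atm), +1.0 kcal/mol, by its parts: 0.0 from translation, +0.1 from rotation, +0.9 kcal/mol from vibrations. Bonds N9-O1 and O7-C8 belong to the second reaction, and they tie its two molecules into one structure at the saddle point. Of the second reaction's step of +12.9 kcal/mol from enthalpy to free energy (harmonic, 1 atm), translation gives +10.6, rotation +4.9, the vibrations -2.6 kcal/mol. Across the two arrows, translation and rotation, the motion of whole molecules, move the second reaction's barrier by +15.5 and the first reaction's by +0.1 kcal/mol: in the second reaction the vibrations give back a part of what the lost motion costs.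

Now the two reactions as drawn, one from a single chain and one from two molecules: as in 100 of 100 pairs of this kind, the reaction from two molecules has the higher step from enthalpy to free energy. Where two molecules must meet, the saddle point has less freedom of motion than the separate molecules; the entropy lost, times the temperature, adds to the free-energy barrier.

Still open for the two closures, the two-ring one and the four-membered one: with zero-point energy the first reaction's barrier changes by -2.4 and the second reaction's by +0.8 kcal/mol: the lower step, by 3.2 kcal/mol, is the first reaction's.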